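The first thing on the drawing is an acetate group, tied through its ester oxygen to a saturated carbon of a small ring. That carbon has a carbon-nitrogen double bond on one side and a methylene group on the other. The ring has four members: three carbons and one nitrogen. Here is the step with its atoms numbered: `CC(=O)O[C@H:5]1[CH:2]=[N:4][CH2:8]1>>CC(=O)O/[CH:5]=[CH:2]/[N:4]=[CH2:8]`. The step drawn here, read from left to right, is a four-electron ring opening of a 1-azetine.

Take the reactant atom by atom. C5 holds the acetate oxygen and one hydrogen, and its two ring neighbours are C2 and C8. With four different neighbours it is a stereocentre, and the drawing gives it a definite configuration. C2 holds one hydrogen and is double-bonded to N4. N4 carries no group at all: its two neighbours are C2 and C8. C8 is the methylene carbon, with two hydrogens, and it is bonded to C5, which closes the ring. The carbonyl and the methyl of the acetate take no part in the bond changes drawn.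

Now read across the arrow. C5-C8 breaks. That is the one bond that breaks, and no new pair of atoms gets joined. The break opens the ring into a chain of four heavy atoms, running C5, C2, N4, C8, and the double bonds shift along that chain. C5-C2 rises to a double bond. N4-C8 rises to a double bond. C2-N4 drops to a single bond. The four atoms held one double bond in the reactant, and they hold two in the product.

The product, `[CH2:8]=[N:4]/[CH:2]=[CH:5]/OC(C)=O`, is an open chain. The acetate stays on C5, which now has three neighbours, the oxygen, a hydrogen and C2, and is an alkene carbon with no stereocentre left at it. C2 sits between C5 and N4 with its one hydrogen. C8 is a methylene end on the nitrogen. No hydrogen moves in this step. The drawing has the C5-C2 double bond trans, with the acetate oxygen and N4 on opposite sides.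

How far along have these bond changes come at the saddle point, and where does that put this step among its kind?

How far a bond has come means the share that it has made of its change in Wiberg bond order between the path's two ends; energies are electronic, at B3LYP-D3(BJ)/def2-SVP, in the gas phase, counted from the minimum at the reactant end of the path. 27.9 kcal/mol up to the saddle point, -8.0 kcal/mol from end to end of the path. At the saddle point C5-C8 measures 2.09 Å (bond order 0.56). At the saddle point the breaking bond has come 46% of its way; its class, 284 steps computed alike, has a median of 46%, with eight of ten from 44% to 50%: this step lies inside that span. These steps split at their median reaction energy, -6.2 kcal/mol: the more downhill half has its saddle points at a median of 45%, the other half at 47%: in this class the bonds have come less far at the saddle points of the more downhill steps; this step is of the more downhill half. Its class beside two others computed alike, in the order of their median reaction energies; each gives that median and the median of how far the bonds have come at the saddle points: 405 steps of the kind a 1,3-dipolar cycloaddition of a sulfine (a thiocarbonyl oxide) to an alkyne: -57.5 kcal/mol, 30%; 614 steps of the kind a hetero-Diels-Alder reaction of a diene with a heterodienophile: -15.4 kcal/mol, 43%; this step's own class, 284 steps: -6.2 kcal/mol, 46%. At the more reliable ωB97M-V/def2-TZVP the median reaction energy for the 1,3-dipolar cycloaddition of a sulfine to an alkyne would be about -50 kcal/mol in place of -57.5 kcal/mol.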